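`O=[C:5]1[CH:7]=[C:2](Cl)[C@H:1]1Br`

Start with what sits on the ring. The reactant is a four-membered ring with one carbonyl group in it. The carbonyl carbon is C5. On one side of it lies C1, a saturated carbon that carries a bromine and one hydrogen and is a stereocentre as drawn. On the other side lies C7, which carries one hydrogen and is double-bonded to C2. C2 carries the chlorine and is joined to C1 by a single bond. So the two halogens stand on neighbouring carbons, and the bromine stands right on one end of the bond that has to go.

The reaction as drawn is `O=[C:5]1[CH:7]=[C:2](Cl)[C@H:1]1Br>>O=[C:5]=[CH:7]/[C:2](Cl)=[CH:1]/Br`.

As drawn, from left to right, this step is an electrocyclic ring opening of a cyclobutenone to a vinylketene.

Read across the arrow, the labels tell which bonds have to change. C5-C1 breaks, and that opens the ring. C5-C7 rises to a double bond, which leaves the ketene carbon with two double bonds, one to oxygen and one to C7. C2-C1 rises to a double bond. C7-C2 drops to a single bond. The chlorine stays on C2 and the bromine stays on C1.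

The forecaster reasoned that the carbonyl carbon wanted a straight ketene geometry anyway. It reasoned that this should make the ring opening come more easily. The bromine on C1 should weaken the breaking bond slightly and should help carry the partial radical character building at that carbon. The chlorine on C2 was thought to give small inductive help to the transition state. The forecaster concluded that these effects should take a little off the barrier.

The forecaster expected the two ends of the reaction to lie close in energy. It reasoned that the ketene would bring no strong pull. The transition state should therefore sit roughly midway. The forecaster expected the bond breaking and the shift of the double bonds to run in a single concerted stage. There should be one transition state and no intermediate.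

For the numbers, the level is B3LYP-D3(BJ)/def2-SVP in the gas phase and the energies are given in electronic energy, unless something else is named; a barrier is counted from the minimum at the reactant end of the path. For the bonds, by bond order is meant the Wiberg bond order in the IAO basis, by charge the IAO charge.

The bond to watch on the way up is C5-C1, the one that has to break. At 23% of the stretch of the path in which the bonds change the electronic energy at B3LYP-D3(BJ)/def2-SVP in the gas phase is 11.1 kcal/mol above the minimum at the reactant end of the path, with C5-C1 at 1.68 Å (bond order 0.81).

Next comes the top of the climb. Where along the stretch does the transition state lie? The transition state lies at 64% of the stretch of the path in which the bonds change. C5-C1 is again the thing to look at there: at 64% of the stretch of the path in which the bonds change the electronic energy at B3LYP-D3(BJ)/def2-SVP in the gas phase is 21.6 kcal/mol above the minimum at the reactant end of the path, with C5-C1 at 2.12 Å (bond order 0.39). At 64% of that stretch the path is not yet at its end: the energy there lies 22.1 kcal/mol above the minimum at the product end of the path. The step has a -0.5 kcal/mol reaction energy in electronic energy between the minima at the two ends of the path at B3LYP-D3(BJ)/def2-SVP in the gas phase.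

How high is the top of the climb? The calculation puts it at a 21.6 kcal/mol barrier in electronic energy above the minimum at the reactant end of the path at B3LYP-D3(BJ)/def2-SVP in the gas phase. Beside it stands a 25.1 kcal/mol barrier in electronic energy above the minimum at the reactant end of the path at ωB97M-V/def2-TZVP//B3LYP-D3(BJ)/def2-SVP in the gas phase. On the height of the climb, the blind forecast of 27.0 kcal/mol for the barrier in electronic energy above the minimum at the reactant end of the path at B3LYP-D3(BJ)/def2-SVP in the gas phase lies 5.4 kcal/mol over the calculated value.

And the bond that opens the ring? C5-C1 reaches half of its change at 59% of the stretch of the path in which the bonds change. The blind forecast that the transition state would be central holds: judged by how far the bond changes have come, the transition state is central.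

As to the course of the path, the forecast that the path would run in one stage holds: the path runs in one stage.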